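Given the reaction `COC(OC)[C:5]1=[CH:7][CH2:1][O:3][S@@:6](=O)[CH2:4]1>>COC(OC)[C:5]([CH:7]=[CH2:1])=[CH2:4].O=[S:6]=[O:3]`, which can run by an exo path and by an endo path, how high is the barrier on each path, and in what do the two transition states differ?

The two paths share everything that can be read off the drawing. They start from the same reactant, `COC(OC)[C:5]1=[CH:7][CH2:1][O:3][S@@:6](=O)[CH2:4]1`, and they end in the same products, the diene `[CH2:1]=[CH:7][C:5](=[CH2:4])C(OC)OC` and `O=[S:6]=[O:3]`. The reactant is a six-membered ring made of C5, C7, C1, O3, S6 and C4. C5 and C7 are joined by the ring's double bond. C5 also carries the carbon with the two methoxy groups, and S6 carries an oxygen outside the ring as well as O3 inside it.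

On either path two bonds break: C4-S6 and C1-O3. These are the two ring bonds that tie the sulfur unit to the carbon chain. What remains of the ring is a chain of four carbons, C4, C5, C7 and C1, and a unit of S6 with its two oxygens, which leaves as sulfur dioxide. In the chain, C4-C5 rises to a double bond, C7-C1 rises to a double bond, and C5-C7 drops to a single bond. In the departing unit, O3-S6 rises to a double bond. At the transition state the reacting atoms form a ring of six atoms on both paths.

The bonds are the same, and the fork lies in the name: one transition state is exo, the other endo. Several questions stay open. Where on its path does each transition state stand? How high is each barrier? How do the bonds and charges of the two transition states compare? Do the paths differ in reaction energy?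

For the bonds and charges, bond orders are Wiberg bond orders in the IAO basis and charges are IAO charges, at B3LYP-D3(BJ)/def2-SVP. On where each transition state stands, the transition state is central in both paths.

Next come the barriers. Energies are given in electronic energy at ωB97M-V/def2-TZVP//B3LYP-D3(BJ)/def2-SVP in the gas phase, unless something else is named, and a barrier is counted from the reactant at its lowest located minimum. Setting the two paths side by side, from the exo path to the endo path the barrier in electronic energy above the reactant at its lowest located minimum at ωB97M-V/def2-TZVP//B3LYP-D3(BJ)/def2-SVP in the gas phase goes down by 2.6 kcal/mol, from 27.7 kcal/mol to 25.1 kcal/mol. With these two barriers in hand, the endo path is favoured over the exo path, of the paths computed.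

Where in the transition states does this gap arise? The place to look is at the two breaking bonds and at the atoms that carry them. The two paths are about the same in the share of its change in bond order that C4-S6 has made, the share of its change in bond order that C1-O3 has made, the charge on C4, the charge on C1, the charge on O3 and the charge on S6, all at the transition state.

The end of the reaction is the next place to compare, with the diene and sulfur dioxide apart. The reaction energy in electronic energy between the separate, relaxed molecules of the two sides at ωB97M-V/def2-TZVP//B3LYP-D3(BJ)/def2-SVP in the gas phase on the exo path, 13.7 kcal/mol, and that on the endo path, 13.5 kcal/mol, are about the same.

One more pair of barriers stands beside these, from the method that gave the geometries. The barrier in electronic energy above the reactant at its lowest located minimum at B3LYP-D3(BJ)/def2-SVP in the gas phase on the exo path, 22.5 kcal/mol, and that on the endo path, 21.6 kcal/mol, are about the same.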